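Student: Which bonds change in this step, `O=C1CC[N+:3](=[CH2:2])[N-:4]1.CC(C)O[CH:6]=[CH2:8]>>CC(C)O[C@H:6]1[N:4]2C(=O)CC[N:3]2[CH2:2][CH2:8]1`, and what can I read off the two structures?

Tutor: Start with the groups at the reacting atoms. In the first molecule, N4 carries the negative charge and is bonded to a carbonyl carbon. Its neighbour N3 carries the positive charge and a double bond to the methylene carbon C2. Both nitrogens belong to a five-membered ring, completed by the carbonyl carbon and two methylene carbons. The partner is isopropyl vinyl ether: C6 bears the isopropoxy oxygen and one hydrogen, and C8 is the methylene end of the double bond.

The step drawn here, read from left to right, is a 1,3-dipolar cycloaddition of an azomethine imine to an alkene.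

Two bonds form: C2-C8 joins the two methylene carbons, and N4-C6 joins the negatively charged nitrogen to the carbon with the isopropoxy oxygen. C2-N3 drops to a single bond, and C8-C6 drops to a single bond. The product is drawn with neutral nitrogens and a new five-membered ring of N3, C2, C8, C6 and N4, fused to the old ring through the two nitrogens. C6 is drawn as a stereocentre, bearing hydrogen, the isopropoxy oxygen, N4 and C8.

Barriers are heights above the separated molecules; all barriers rest on electronic energies from B3LYP-D3(BJ)/def2-SVP; no structure was relaxed in a solvent model: each such model acts on the gas-phase geometries as they are. The transition state computed for this step is the endo one; the exo one lies lower in energy.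

In a conductor-like polarizable continuum model of acetonitrile this step's barrier is 5.8 kcal/mol; in the SMD (solvation model based on density) continuum model of acetonitrile it is 5.3 kcal/mol; the shift with the change of model is -0.5 kcal/mol.

Across the 247 steps counted in this class, the median shift of the barrier is -0.7 kcal/mol; eight of ten lie between -1.2 kcal/mol and -0.4 kcal/mol; this step is one of the counted; it lies within that span.

For a further step that belongs to this class, the barrier in the SMD model of acetonitrile is estimated as the one in the conductor-like model of acetonitrile less 0.7 kcal/mol, in most cases within 0.5 kcal/mol (so far does the span reach from its median); that margin is on the change of model alone; more than half of the median shift is margin here (0.5 kcal/mol of 0.7 kcal/mol): the direction carries to a further step, the size much less so.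

This step's barrier by the rule is 5.8 kcal/mol less 0.7 kcal/mol, which is 5.1 kcal/mol, while the SMD model of acetonitrile gives 5.3 kcal/mol, so that 0.2 kcal/mol lies between the two, inside the margin; had nothing been taken off, 0.5 kcal/mol would lie between the two.

How often such an estimate holds was counted on some computed cases of the class; for further cases it may hold less often.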